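`COC(=O)[C:9]1=[CH:8][CH:6]=[CH:3]C1.FC(F)(F)[CH:7]=[O:2]>>COC(=O)[C@@:9]12C[C@@H:3]([CH:6]=[CH:8]1)[C@@H:7](C(F)(F)F)[O:2]2` On the left stand a cyclopentadiene that bears a methyl ester group on one end of its diene, and trifluoroacetaldehyde. On the right they are joined in an oxygen-bridged bicycle. C3-C7 forms and C9-O2 forms. Which of the two new bonds has come furthest at the transition state: the carbon-carbon bond from the unsubstituted diene end to the aldehyde carbon, or the carbon-oxygen bond from the ester-bearing ring carbon to the aldehyde oxygen?

For the diene and the aldehyde, where the path begins, the two partners lie side by side in one complex.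

The Wiberg bond orders (IAO basis, at B3LYP-D3(BJ)/def2-SVP) of the bonds that change, each at the reactant end of the path, at the transition state and at the product end: C3-C7 0.02, 0.54, 0.94; C9-O2 0.01, 0.27, 0.88; C6-C8 1.16, 1.45, 1.89; C3-C6 1.75, 1.30, 1.02; C8-C9 1.69, 1.40, 0.99; C7-O2 1.95, 1.41, 0.97.

As for the two new bonds to the aldehyde group, among the bonds that form or break the one furthest along at the transition state is C3-C7, which forms, at 56% of its change in bond order; the one least far along is C9-O2, which forms, at 31%. C3 is the ring carbon next to the ring methylene group, and C7 is the aldehyde carbon that holds the trifluoromethyl group.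

The IAO charges on the labelled atoms, at B3LYP-D3(BJ)/def2-SVP, in e, again at the reactant end of the path, the transition state and the product end: C3 -0.13, -0.12, -0.12; C6 -0.16, -0.08, -0.13; C8 -0.12, -0.13, -0.16; C9 -0.04, 0.09, 0.17; C7 0.22, 0.10, 0.05; O2 -0.33, -0.46, -0.41.

O2 is the carbonyl oxygen of the aldehyde, which becomes the ether bridge of the bicycle, and among the labelled atoms O2 has become more negative by 0.13 e on the way to the transition state, more than any other. C9 is the ring carbon that holds the ester group and becomes a bridgehead bonded to that oxygen; on the way to the transition state C9 has become more positive by 0.13 e: the largest such shift among the labelled atoms. Most of the shift in charge on the labelled atoms is done by the transition state.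

Reactant end of the path, transition state, product end: in that order, the sum of the Wiberg orders of the changing bonds that end at one atom: O2 (C9-O2 and C7-O2): 1.96, 1.68, 1.85, the transition state's the lowest of the three; C9 (C9-O2 and C8-C9): 1.70, 1.67, 1.87, the transition state's neither the lowest nor the highest of the three by as much as 0.10.

For the endo approach of the aldehyde to the ring, with six reacting atoms in the ring of the transition state, the calculation finds a 13.4 kcal/mol barrier in electronic energy above the separated molecules at ωB97M-V/def2-TZVP//B3LYP-D3(BJ)/def2-SVP in the gas phase.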